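Let us start with what the forecaster could see: the structures, the bonds that change, the level and the medium. Every number of the calculation stayed hidden from it. We draw the step on the board: `C[c:10]1[n:11][n:7][cH:5][n:4][n:2]1.CO/[CH:3]=[CH:8]/C=O>>CO[C@@H:3]1[C@H:5]2[N:7]=[N:11][C@:10](C)([N:2]=[N:4]2)[C@H:8]1C=O`. The step drawn here, read from left to right, is a Diels-Alder reaction of an azine with an alkene. Partner A is `C[c:10]1[n:11][n:7][cH:5][n:4][n:2]1`, which bears N2, N4, C5, N7, C10 and N11, and partner B is `CO/[CH:3]=[CH:8]/C=O`, which bears C3 and C8.

Partner A is a six-membered ring of four nitrogens and two carbons. Following that ring round from C10 we meet N11, N7, C5, N4 and N2, and then C10 again, so C10 and C5 stand opposite each other. C10 bears a methyl group and C5 a hydrogen. In partner B, C3 carries the methoxy group, C8 carries the aldehyde group, and C8-C3 is the double bond between them. Two bonds form, C10-C8 and C5-C3, and C8-C3 drops to a single bond. In the drawn product C10 and C5 are bridgeheads joined by three bridges: N11 and N7, N2 and N4, C8 and C3.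

What did the forecaster make of these drawings? The forecaster judged both ring carbons to be electrophilic, and it reasoned that the methoxy group would make C8 the nucleophilic end of the alkene. The forecaster expected the bond from C8 to the ring to run ahead, so C10-C8 should be the shorter forming bond and C5-C3 should trail. It expected the methoxy group to stabilise positive character on C3 as that lead opened. The forecaster thought that the aldehyde group would blunt the nucleophilic power of the alkene, and that the methyl group would slightly raise the frontier orbital of the ring. These two effects should decide the height of the barrier above the complex of the two partners. The forecaster assumed that a cycloaddition of this ring would pass through a transition state with both forming bonds still long, so the transition state should be early.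

We turn to the calculation. The path runs in one stage, and the saddle point carries a single imaginary frequency of 529i cm-1. How high does that saddle point stand? Here the level is ωB97M-V/def2-TZVP//B3LYP-D3(BJ)/def2-SVP in the gas phase, energies are told in electronic energy and a barrier is measured from the complex of the two partners, save where something else is named. In the calculation, the barrier in electronic energy above the complex of the two partners in the gas phase, always with the saddle point and the minima on both sides as optimised at B3LYP-D3(BJ)/def2-SVP, comes to 27.3 kcal/mol at B3LYP-D3(BJ)/def2-SVP, 29.1 kcal/mol at B3LYP-D3(BJ)/def2-TZVP, 25.8 kcal/mol at M06-2X/6-311+G(d,p), 24.8 kcal/mol at M06-2X/6-31G(d) and 27.7 kcal/mol at ωB97M-V/def2-TZVP. The blind forecast of 20.0 kcal/mol for the barrier in electronic energy above the complex of the two partners at ωB97M-V/def2-TZVP//B3LYP-D3(BJ)/def2-SVP in the gas phase came out 7.7 kcal/mol too low. For the step as a whole we write down a reaction energy of -3.7 kcal/mol at ωB97M-V/def2-TZVP//B3LYP-D3(BJ)/def2-SVP in the gas phase, in electronic energy, between the minima at the two ends of the path.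

Now the geometry of the saddle point. The optimised structure has C10-C8 measuring 2.02 Å at the transition state. The forecast of 2.20 Å for C10-C8 came out 0.18 Å too long. The other forming bond comes with C5-C3 measuring 2.10 Å. The forecast of 2.42 Å for C5-C3 came out 0.32 Å too long. Against these two distances we set C10-C8 measuring 1.57 Å at the product end of the path and C5-C3 measuring 1.57 Å.

What has happened to the electrons by this point? Charges are IAO charges and bond orders are Wiberg bond orders in the IAO basis, at B3LYP-D3(BJ)/def2-SVP. Between the two molecules, partner B has given up 0.15 e of charge at the transition state, and partner A has taken up 0.15 e of charge at the transition state. Next we look at the new bonds themselves, with a bond order of 0.47 for C10-C8 at the transition state and a bond order of 0.39 for C5-C3. Around the ring and along the alkene we note a bond order of 1.63 for N2-N4, a bond order of 1.65 for N11-N7 and a bond order of 1.27 for C8-C3. How far have the two new bonds come on their way? C10-C8 has covered 51% of the way to its product bond order, and C5-C3 has covered 43% of the way to its product bond order. The two forming bonds have made 47% of their change in bond order on average, with a synchronicity of 0.92 at the transition state. The blind forecast that the transition state would be early does not hold: this is a central transition state.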